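Start with the drawing, and keep your eye on the atoms around the nitrogen: `C[C:8](C)([CH2:9]C(F)F)[N+:2](C)(C)[O-:6]>>C[C:8](C)=[CH:9]C(F)F.C[N:2](C)[OH:6]`. C8 carries two methyl groups and the positively charged N2. N2 carries two methyl groups of its own and the negatively charged O6. C9, the neighbour of C8, carries H9 and a difluoromethyl group.

Which bonds change? H9-O6 forms, H9-C9 breaks and C8-N2 breaks, leaving `C[C:8](C)=[CH:9]C(F)F` and `CN(C)O`. Now look at the other reactant, `C[C:8](C)([CH2:9]C(F)(F)F)[N+:2](C)(C)[O-:6]`. You see the same skeleton, with a trifluoromethyl group on C9 in place of the difluoromethyl group. One hydrogen of the group has become a fluorine, and nothing else differs. The varied group sits on a reacting atom: C9, where H9-C9 breaks and C9-C8 rises to a double bond.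

That leaves you with some open questions. What happens to the barrier? What happens at H9-C9, right at the carbon bearing the group? And what about H9-O6 and C8-N2?

Unless something else is named, an energy here is an electronic energy at ωB97M-V/def2-TZVP on geometries from B3LYP-D3(BJ)/def2-SVP in the gas phase and a barrier is counted from the reactant at its lowest located minimum. In the calculation, from the trifluoromethyl member to the difluoromethyl member the barrier in electronic energy above the reactant at its lowest located minimum at ωB97M-V/def2-TZVP//B3LYP-D3(BJ)/def2-SVP in the gas phase goes up by 2.8 kcal/mol, from 19.9 kcal/mol to 22.7 kcal/mol.

Now open up each transition state. By bond order is meant the Wiberg bond order in the IAO basis, at B3LYP-D3(BJ)/def2-SVP. Begin at the carbon with the group: where does H9-C9 stand relative to the incoming H9-O6? H9-C9 and H9-O6 are about equally far along at the transition state of the difluoromethyl member. And how does C8-N2 compare with H9-C9? C8-N2 and H9-C9 are about equally far along at the transition state of the difluoromethyl member. Turn now to the trifluoromethyl member: at the transition state of the trifluoromethyl member, H9-O6, H9-C9 and C8-N2 are about equally far along. Where on the path do the two saddle points stand? The transition state is central in both members. What do you find when you set the two side by side, bond by bond? The two members are about the same in the mean share of their change in bond order that the three forming and breaking bonds have made, the share of its change in bond order that H9-O6 has made, the share of its change in bond order that H9-C9 has made, the share of its change in bond order that C8-N2 has made and the synchronicity, all at the transition state.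

Where does the step end? Go to the separated products: the reaction energy in electronic energy between the separate, relaxed molecules of the two sides at ωB97M-V/def2-TZVP//B3LYP-D3(BJ)/def2-SVP in the gas phase for the trifluoromethyl member, 3.0 kcal/mol, is lower than that for the difluoromethyl member, 5.7 kcal/mol. And how far does the effect hang on the method? Take the geometry method itself: the barrier in electronic energy above the reactant at its lowest located minimum at B3LYP-D3(BJ)/def2-SVP in the gas phase for the difluoromethyl member, 13.7 kcal/mol, is higher than that for the trifluoromethyl member, 11.8 kcal/mol.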